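`CC[N+:9](=[CH2:8])[O-:1].COCC[C:3]#[CH:5]>>CC[N:9]1[CH2:8][CH:5]=[C:3](CCOC)[O:1]1`

`CC[N+:9](=[CH2:8])[O-:1].FC(F)(F)OC[C:3]#[CH:5]>>CC[N:9]1[CH2:8][CH:5]=[C:3](COC(F)(F)F)[O:1]1`

One class holds both reactions shown: taken from left to right as drawn, either one is a 1,3-dipolar cycloaddition of a nitrone to an alkyne.

Both reactions start from one and the same nitrone, where N9 carries an ethyl group, a double bond to the methylene carbon C8 and a single bond to O1, with a positive charge on N9 and a negative one on O1. Its partner in both is an alkyne with a terminal carbon C5 and an inner carbon C3. On the right-hand side of each stands one molecule, a five-membered ring running N9, C8, C5, C3, O1. Two bonds form, for both members alike: C8-C5 and O1-C3. The C8-N9 double bond drops to a single bond, the C5-C3 triple bond drops to a double bond, and the two formal charges are gone. The changed group sits on a methylene carbon bonded to C3. In the methoxymethyl member that methylene carries the methoxymethyl group, in the trifluoromethoxy member the trifluoromethoxy group. The group itself is bonded to none of the atoms whose bonds change: one methylene carbon stands between it and C3, on the alkyne on the left-hand side and on the ring on the right-hand side.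

Which member has the lower, that is the more negative, reaction energy is said only for differences above 1.0 kcal/mol; one definition serves both members: right-hand side less left-hand side, taken between the separate, relaxed molecules of the two sides; the reaction energies compared are electronic ones, for the gas phase; reactants and products keep the structures optimised at B3LYP-D3(BJ)/def2-SVP, at whichever level their energy is computed.

The reaction energies at M06-2X/def2-TZVP are -48.4 kcal/mol (the methoxymethyl member) and -51.2 kcal/mol (the trifluoromethoxy member): the trifluoromethoxy member is lower in reaction energy by 2.8 kcal/mol.

The methoxymethyl member has a reaction energy of -50.9 kcal/mol at ωB97M-V/def2-TZVP, the trifluoromethoxy member one of -53.4 kcal/mol: a difference of 2.5 kcal/mol, and the trifluoromethoxy member lies lower.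

Run the trifluoromethoxy member's reaction forwards and the methoxymethyl member's backwards, on paper: the energy of that exchange is the trifluoromethoxy member's reaction energy less the methoxymethyl member's.

On going from M06-2X/def2-TZVP to ωB97M-V/def2-TZVP the reaction energy of the methoxymethyl member shifts by -2.5 kcal/mol, the one of the trifluoromethoxy member by -2.2 kcal/mol; with its sign, the difference is -2.8 kcal/mol before and -2.5 kcal/mol after the change, 0.3 kcal/mol apart.

For this class the count runs over 293 pairs, which draw on 297 reactions: by size, reaction energies shift by 2.7 kcal/mol in the median and differences change by 0.3 kcal/mol; eight in ten differences change by no more than 0.6 kcal/mol; of 196 pairs with a lower member at M06-2X/def2-TZVP, that member is still the lower at ωB97M-V/def2-TZVP in 183, the other one in none, and the call is too close in 13; this pair was itself counted.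

Looking ahead to the next pair of this class, the difference at M06-2X/def2-TZVP is kept as the estimate at ωB97M-V/def2-TZVP, with 0.6 kcal/mol either way covering eight cases out of ten; of the 196 ranked pairs the ranking survives in 183; the 0.3 kcal/mol of a difference compares with 2.7 kcal/mol for a reaction energy on its own: at least double; the accuracy of either level is not what these counts test.

This pair: a change of 0.3 kcal/mol in the difference, within the 0.6 kcal/mol that covers eight pairs in ten; the trifluoromethoxy member stays the lower member, at M06-2X/def2-TZVP and at ωB97M-V/def2-TZVP.

How often such an estimate holds was counted on some computed cases of the class; for further cases it may hold less often.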